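Class, look at this drawing, the only thing the forecaster had to go on: `C[C@@:9]1(c2ccc(Cl)cc2)[CH:6]=[CH:8][CH2:5][S:4]1(=O)=O>>C/[C:9](c1ccc(Cl)cc1)=[CH:6]/[CH:8]=[CH2:5].O=[S:4]=O`. The forecaster reasoned straight away that all of it should happen in one concerted motion, with no intermediate along the way. As drawn, from left to right, this step is a cheletropic loss of sulfur dioxide from a 3-sulfolene to a diene.

Now read the drawing with me. What do you see on the left? A five-membered ring holds S4, C9, C6, C8 and C5, and S4 carries two oxygens. What has to change to reach the right-hand side? C9-S4 and C5-S4 break, so the sulfur leaves with both of its oxygens. C9-C6 and C8-C5 rise to double bonds, and C6-C8 drops to a single bond. The methyl group and the aryl ring stay on C9 throughout.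

Are the two ends of the ring alike? They are not. C9 carries a methyl group and a para-chlorophenyl group, while C5 is a plain methylene with two hydrogens.

That difference is where the forecaster went next. The forecaster reasoned that the aryl ring would spread out the electron deficiency and radical character growing at C9 as its bond to sulfur stretched. It expected the methyl group to help there as well. It expected no such help at C5. The forecaster concluded that C9-S4 would be stretched further than C5-S4 at the transition state. It pictured the sulfur fragment hanging close to C5. The forecaster judged that the benzylic and tertiary character of C9 should bring the barrier down. The transition state was thought to sit roughly midway between the ring and the separated diene and sulfur dioxide. It guessed one figure for the barrier and one length for each breaking bond. Keep those expectations in your head while we open the calculation.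

What does the path look like as a whole? The path has a single stage.

Start with the bond at the substituted end. The calculation starts this bond as C9-S4 at 1.91 Å at the reactant end of the path and carries it to C9-S4 at 2.49 Å at the transition state. The forecast of 2.60 Å for C9-S4 is 0.11 Å longer than the calculated value and counts as a hit.

And the methylene end? Here the computed path takes C5-S4 at 1.84 Å at the reactant end of the path to C5-S4 at 2.23 Å at the transition state. The forecast of 2.30 Å for C5-S4 is 0.07 Å longer than the calculated value and counts as a hit.

Lengths give you one view of the saddle point, and bond orders give you another. By bond order is meant the Wiberg bond order in the IAO basis, by charge the IAO charge, at B3LYP-D3(BJ)/def2-SVP. The two breaking bonds stand at a bond order of 0.24 for C9-S4 at the transition state and a bond order of 0.39 for C5-S4. What about the carbon chain between them? The optimised structure has a bond order of 1.33 for C9-C6, a bond order of 1.34 for C8-C5 and a bond order of 1.52 for C6-C8. And the sulfur itself? It starts as S4 with a charge of 1.86 e at the reactant end of the path and arrives as S4 with a charge of 1.48 e at the transition state.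

How far has each breaking bond come? C9-S4 has made 66% of its change in bond order, and C5-S4 has made 49% of its change in bond order. On average the two breaking bonds stand at 58% of their change in bond order, and the step has a synchronicity of 0.84 at the transition state. On the position of the saddle point along the path, the blind forecast that the transition state would be central holds: the transition state is central.

Only now do you need energies. What follows is free energy (low modes after Grimme, 1 atm) at ωB97M-V/def2-TZVP on geometries from B3LYP-D3(BJ)/def2-SVP in the gas phase wherever nothing else is named, with each barrier counted from the minimum at the reactant end of the path. For the step as drawn, you get a reaction energy of 5.7 kcal/mol in free energy (low modes after Grimme, 1 atm) between the minima at the two ends of the path at ωB97M-V/def2-TZVP//B3LYP-D3(BJ)/def2-SVP in the gas phase.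

And how high is the pass on the way there? The calculation arrives at a barrier of 28.7 kcal/mol in free energy (low modes after Grimme, 1 atm) above the minimum at the reactant end of the path at ωB97M-V/def2-TZVP//B3LYP-D3(BJ)/def2-SVP in the gas phase. The blind forecast of 28.0 kcal/mol for the barrier in free energy (low modes after Grimme, 1 atm) above the minimum at the reactant end of the path at ωB97M-V/def2-TZVP//B3LYP-D3(BJ)/def2-SVP in the gas phase lies 0.7 kcal/mol under the calculated value and counts as a hit.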